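What sits on the reacting atoms? In `C[CH2:3][OH:8].N#Cc1ccc([C:2](C(F)F)=[O:1])cc1>>C[CH:3]=[O:8].N#Cc1ccc([C@H:2](C(F)F)[OH:1])cc1` the ketone `N#Cc1ccc([C:2](=[O:1])C(F)F)cc1` brings C2 and O1, and ethanol, `C[CH2:3][OH:8]`, brings C3 and O8. C2 carries a difluoromethyl group and an aryl ring; C3 carries a methyl group. As drawn, H3-C3 and O8-H8 break, while H3-C2 and H8-O1 form.

The second member, `COc1ccccc1[C:2](=[O:1])C(F)F`, differs in one group: the ring on C2 is 2-methoxyphenyl where the other member has 4-cyanophenyl. The ethanol is the same in both. The change sits on C2, an atom that gains a bond. The cyano group stands para to the point where the ring joins C2, the methoxy group ortho to it.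

What should that change do? The forecaster reasoned that hydride delivery to C2 would govern the barrier. It reasoned that the cyano group would pull density from the ring and make C2 a better acceptor. It expected the methoxy group to feed density toward the carbonyl and make C2 a poorer acceptor. The forecaster concluded that the 4-cyanophenyl member would have the lower barrier. The forecaster judged that the difluoromethyl group on C2 would damp the effect of the ring on the gap.

Unless something else is named, an energy here is an electronic energy at ωB97M-V/def2-TZVP on geometries from B3LYP-D3(BJ)/def2-SVP in the gas phase and a barrier is counted from the separated molecules. For the order of the two members, the blind forecast that the 4-cyanophenyl member would have the lower barrier does not hold: the barrier in electronic energy above the separated molecules at ωB97M-V/def2-TZVP//B3LYP-D3(BJ)/def2-SVP in the gas phase for the 4-cyanophenyl member, 26.3 kcal/mol, is higher than that for the 2-methoxyphenyl member, 24.6 kcal/mol. The blind forecast of 3.0 kcal/mol for the gap by which the 4-cyanophenyl member would lie below the other, both barriers taken in electronic energy above the separated molecules at ωB97M-V/def2-TZVP//B3LYP-D3(BJ)/def2-SVP in the gas phase, came out 4.7 kcal/mol too large. What separates the two barriers? The barrier in electronic energy above the separated molecules at ωB97M-V/def2-TZVP//B3LYP-D3(BJ)/def2-SVP in the gas phase of the 4-cyanophenyl member lies 1.7 kcal/mol above that of the 2-methoxyphenyl member.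

What has to be known next is how each transition state looks. By bond order is meant the Wiberg bond order in the IAO basis, by charge the IAO charge, at B3LYP-D3(BJ)/def2-SVP. The changed ring stands on C2, and the bond to ask about is H3-C2, then its partners H3-C3, H8-O1 and O8-H8. Set side by side, the two members are about the same in the H3-C2 distance, the H8-O1 distance, the H3-C3 distance, the O8-H8 distance, the charge on H3, the charge on C3, the charge on O8, the charge on H8, the charge on C2 and the charge on O1, all at the transition state.

How evenly do these bonds change within each member? At the transition state of the 2-methoxyphenyl member, H3-C2, H8-O1, H3-C3 and O8-H8 are about equally far along. Pair by pair in the other member, H3-C2 and H8-O1 are about equally far along at the transition state of the 4-cyanophenyl member, and H3-C3 and H3-C2 are about equally far along at the transition state of the 4-cyanophenyl member. On the oxygen side, at the transition state of the 4-cyanophenyl member, H8-O1 and O8-H8 are about equally far along.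

Where on the path does the saddle point stand? The transition state is central in both members. And where does the step end? The reaction energy in electronic energy between the separate, relaxed molecules of the two sides at ωB97M-V/def2-TZVP//B3LYP-D3(BJ)/def2-SVP in the gas phase for the 2-methoxyphenyl member, -4.8 kcal/mol, and that for the 4-cyanophenyl member, -4.1 kcal/mol, are about the same.

One check on the energies remains. The barrier in electronic energy above the separated molecules at B3LYP-D3(BJ)/def2-SVP in the gas phase for the 4-cyanophenyl member, 17.3 kcal/mol, is higher than that for the 2-methoxyphenyl member, 15.9 kcal/mol.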